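`CC(=O)[CH:8]=[N+:2]=[N-:7].CC[C:4](C)=[S:3]`

Look at the reacting atoms as drawn: C8 carries an acetyl group and one hydrogen, and C4 carries a methyl group and an ethyl group. The whole step, labels on: `CC(=O)[CH:8]=[N+:2]=[N-:7].CC[C:4](C)=[S:3]>>CC[C@:4]1(C)[N:7]=[N:2][C@@H:8](C(C)=O)[S:3]1`. As drawn, from left to right, this step is a 1,3-dipolar cycloaddition of a diazo compound to a thiocarbonyl group.

Left side, two separate molecules. The diazo compound `CC(=O)[CH:8]=[N+:2]=[N-:7]` is an open chain running from C8 through N2 to N7, with C8 double-bonded to N2, a formal positive charge on N2 and a formal negative charge on N7. Its partner `CC[C:4](C)=[S:3]` is a thioketone, with C4 double-bonded to S3. Right side, one molecule: `CC[C@:4]1(C)[N:7]=[N:2][C@@H:8](C(C)=O)[S:3]1`, a ring of five atoms, S3, C4, N7, N2 and C8 in that order, with neither nitrogen charged. Two bonds are new on this side: C8-S3 forms and N7-C4 forms. None of the drawn connections between labelled atoms is gone entirely. S3-C4 drops to a single bond, and C8-N2 drops to a single bond. The two ring nitrogens are drawn doubly bonded to each other. C4 and C8 are both drawn with a defined configuration in the product.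

One set of geometries, optimised at B3LYP-D3(BJ)/def2-SVP, serves both levels; a reaction energy is the difference between the separate, relaxed molecules of the two sides; electronic energies in the gas phase are used throughout. The reaction energy of this step is -21.8 kcal/mol at B3LYP-D3(BJ)/def2-SVP, -26.2 kcal/mol at ωB97M-V/def2-TZVP: the reaction energy shifts by -4.4 kcal/mol. For this class (71 counted steps), shifts run from -6.2 kcal/mol to -4.2 kcal/mol in eight cases of ten, with a median of -5.2 kcal/mol; this step is among those counted and lies inside that span. With a further step of this class in hand, the class's rule gives that step's reaction energy at ωB97M-V/def2-TZVP as the one at B3LYP-D3(BJ)/def2-SVP less 5.2 kcal/mol; 1.0 kcal/mol is the margin (how far that span reaches from its median); that margin is on the change of level alone. This step by the rule: -21.8 kcal/mol less 5.2 kcal/mol comes to -27.0 kcal/mol; the calculation at ωB97M-V/def2-TZVP has -26.2 kcal/mol, a gap of 0.8 kcal/mol, inside the margin.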